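At the reactant end of the path, before any bond has started to change, the molecule is `Cl/[CH:8]=[CH:7]\[CH2:5][N:2]=[N+:3]=[N-:9]`; the other end of the path is its isomer `Cl[C@@H:8]([N:9]=[N+:3]=[N-:2])[CH:7]=[CH2:5]`. As drawn, from left to right, this step is a [3,3]-sigmatropic shift of an allylic azide (Winstein rearrangement).

The reactant is built on a three-carbon chain. C5 is a methylene carbon: it carries two hydrogens, the azide group through N2, and a single bond to C7. C7 bears one hydrogen and is joined by a double bond to C8. C8, the outer alkene carbon, bears one hydrogen and the chlorine atom. The azide group is a chain of three nitrogens: N2 is bound to carbon, N3 stands in the centre with a formal positive charge, and N9 is the terminal atom with a formal negative charge. Traced along their connections, the reacting atoms make one unbranched chain: C8, C7, C5, N2, N3, N9. Its ends are the chlorine-bearing carbon C8 and the terminal nitrogen N9, and its central bond is N2-C5.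

Setting the two structures side by side gives the changes. One bond forms, N9-C8, which joins the ends of that chain. One bond breaks, N2-C5, which cuts the chain at its centre. C5-C7 rises to a double bond and C7-C8 drops to a single bond, so the alkene moves along the carbon chain. Both nitrogen-nitrogen bonds are drawn double in the reactant and in the product alike. The nitrogens exchange roles instead: N9 is now the carbon-bound atom, N2 is the terminal atom with the formal negative charge, and N3 remains central with the formal positive charge.

In the product, C5 is the terminal methylene of a vinyl group and C7 is the inner carbon of that group, still with its one hydrogen. C8 is now a saturated carbon with four different groups on it: hydrogen, chlorine, the azide group through N9 and the vinyl group through C7. It is a stereocentre, drawn with a defined configuration. The carbon-chlorine bond is drawn in both structures, so the chlorine atom stays on C8, and C5 carries its two hydrogens on both sides.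

Energies are electronic, at B3LYP-D3(BJ)/def2-SVP in the gas phase, counted from the minimum at the reactant end of the path; how far a bond has come means the share made of its change in Wiberg bond order between the path's two ends. 28.4 kcal/mol up to the saddle point, +0.8 kcal/mol from end to end of the path. At the saddle point N9-C8 measures 2.12 Å (bond order 0.35) and N2-C5 measures 2.14 Å (bond order 0.34). There the two forming and breaking bonds have come 49% of their way on the mean; in its class, 72 steps computed alike, the median is 52% and eight of ten lie between 49% and 54%: this step lies at the lower edge of that span, within a point of its end. Cut in two at their median reaction energy, +3.5 kcal/mol, these steps part so: the less uphill half has its saddle points at a median of 50%, the other half at 54%: in this class the bonds have come less far at the saddle points of the less uphill steps; this step is of the less uphill half. Beside two other classes computed alike, from the most downhill on, each with its median reaction energy and the median of how far the bonds have come at its saddle points: a diimide reduction of an alkyne, 76 steps: -89.2 kcal/mol, 16%; a propargyl Claisen-type [3,3]-sigmatropic rearrangement to an allene, 206 steps: -23.6 kcal/mol, 39%; this step's class, 72 steps: +3.5 kcal/mol, 52%. In 0 of every 100 steps of this step's class the bond that stands in N9-C8's place is further along at the saddle point than the one in N2-C5's, in 90 the other way round; in 10 the two are level or no call can be made; in this step N2-C5 is the further along. Eight of ten or more of the steps of this step's class keep within 3 points of its median; allow for as much on a next step of the class; less far the less uphill that next step is.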